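What sits on the reacting atoms? All five reactions share one frame, drawn here for the methoxymethyl member: `COC[N:2]=[N+:1]=[N-:5].Fc1cccc([C:9]#[CH:4])c1>>COC[n:2]1[n:1][n:5][c:9](-c2cccc(F)c2)[cH:4]1`. The azide is a chain of three nitrogens in the order N2, N1, N5, and the varied group hangs on N2. In the drawing N1 bears the formal positive charge and N5 the formal negative charge. The alkyne `[CH:4]#[C:9]c1cccc(F)c1` is common to all five. Its C4 is the terminal carbon and carries a hydrogen, while C9 carries the aryl ring, with the fluorine in the meta position.

Which bonds must form? Two new bonds close the ring: N2-C4 and N5-C9. The product `COC[n:2]1[cH:4][c:9](-c2cccc(F)c2)[n:5][n:1]1` has a five-membered ring made of N2, N1, N5, C9 and C4. The varied group stays on N2 and the aryl ring stays on C9.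

What differs from member to member, and how close to the reacting atoms does it lie? Every difference lies in the group on N2, and in each member a carbon of that group is bonded directly to N2. The methoxymethyl member, `COC[N:2]=[N+:1]=[N-:5]`, has a methylene on N2 and then an oxygen that bears a methyl. The vinyl member, `C=C[N:2]=[N+:1]=[N-:5]`, has a carbon-carbon double bond that begins at the carbon on N2. The methyl member, `C[N:2]=[N+:1]=[N-:5]`, has a single carbon there, and the ethyl member, `CC[N:2]=[N+:1]=[N-:5]`, has a saturated chain of two carbons. The allyl member, `C=CC[N:2]=[N+:1]=[N-:5]`, has a methylene between N2 and its carbon-carbon double bond. As drawn, the members form three sets: methyl and ethyl hold saturated carbon alone, vinyl and allyl hold a double bond in the group, and methoxymethyl holds an oxygen.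

What would the structures lead one to expect for the barriers? The forecaster expected that the vinyl member would have the lowest barrier. It reasoned that the vinyl group would conjugate with the azide pi system and help the orbital interaction with the alkyne in both directions. It expected that the greater polarizability of the conjugated azide would help as well. The forecaster expected that the methoxymethyl member would come second. It reasoned that the inductive pull of the oxygen would lower the azide orbitals and that the oxygen lone pairs would offer extra weak contact with the aryl ring. The forecaster thought that allyl and ethyl could fold over the aryl ring and gain dispersion stabilization. It judged that the allyl pi face would do slightly better than a saturated chain. It expected that allyl would come third and ethyl fourth. The forecaster argued that methyl would have the least of this contact and no electronic advantage. It expected that the methyl member would have the highest barrier.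

How high are the barriers? Unless something else is named, an energy here is an electronic energy at ωB97M-V/def2-TZVP on geometries from B3LYP-D3(BJ)/def2-SVP in the gas phase and a barrier is counted from the separated molecules. On the order of the five barriers: the blind forecast that the barriers would rise in the order the vinyl member, the methoxymethyl member, the allyl member, the ethyl member and the methyl member does not hold: in rising order of the barrier in electronic energy above the separated molecules at ωB97M-V/def2-TZVP//B3LYP-D3(BJ)/def2-SVP in the gas phase: the ethyl member, 19.8 kcal/mol, and the allyl member, 20.0 kcal/mol, and the methoxymethyl member, 20.0 kcal/mol, and the methyl member, 20.2 kcal/mol, about the same; the vinyl member, 21.5 kcal/mol. The series covers a range of 1.7 kcal/mol between the lowest and the highest value of the barrier in electronic energy above the separated molecules at ωB97M-V/def2-TZVP//B3LYP-D3(BJ)/def2-SVP in the gas phase in the series.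

What do the energies at the level of the geometries give? Their spread is a range of 1.1 kcal/mol between the lowest and the highest value of the barrier in electronic energy above the separated molecules at B3LYP-D3(BJ)/def2-SVP in the gas phase in the series. That spread holds a barrier for the methoxymethyl member of 14.4 kcal/mol in electronic energy above the separated molecules at B3LYP-D3(BJ)/def2-SVP in the gas phase and a barrier for the vinyl member of 15.2 kcal/mol in electronic energy above the separated molecules at B3LYP-D3(BJ)/def2-SVP in the gas phase. It also holds a barrier for the methyl member of 14.8 kcal/mol in electronic energy above the separated molecules at B3LYP-D3(BJ)/def2-SVP in the gas phase and a barrier for the ethyl member of 14.5 kcal/mol in electronic energy above the separated molecules at B3LYP-D3(BJ)/def2-SVP in the gas phase. Beside them stands a barrier for the allyl member of 14.1 kcal/mol in electronic energy above the separated molecules at B3LYP-D3(BJ)/def2-SVP in the gas phase.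

Does the reaction energy move from member to member along with the barrier? The calculation arrives at a reaction energy of -75.4 kcal/mol in electronic energy between the separate, relaxed molecules of the two sides at ωB97M-V/def2-TZVP//B3LYP-D3(BJ)/def2-SVP in the gas phase for the methoxymethyl member. Beside it stands a reaction energy of -73.2 kcal/mol in electronic energy between the separate, relaxed molecules of the two sides at ωB97M-V/def2-TZVP//B3LYP-D3(BJ)/def2-SVP in the gas phase for the vinyl member. The saturated groups give a reaction energy of -76.4 kcal/mol in electronic energy between the separate, relaxed molecules of the two sides at ωB97M-V/def2-TZVP//B3LYP-D3(BJ)/def2-SVP in the gas phase for the methyl member and a reaction energy of -76.5 kcal/mol in electronic energy between the separate, relaxed molecules of the two sides at ωB97M-V/def2-TZVP//B3LYP-D3(BJ)/def2-SVP in the gas phase for the ethyl member. The remaining member has a reaction energy of -76.1 kcal/mol in electronic energy between the separate, relaxed molecules of the two sides at ωB97M-V/def2-TZVP//B3LYP-D3(BJ)/def2-SVP in the gas phase for the allyl member.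

Two further quantities belong to the transition state, and bond orders are Wiberg bond orders in the IAO basis and charges are IAO charges, at B3LYP-D3(BJ)/def2-SVP. The transition state is early in all five members. How far have the new bonds come in each member? On average the two forming bonds stand at 22% of their change in bond order at the transition state of the methoxymethyl member, and on average the two forming bonds stand at 22% of their change in bond order at the transition state of the vinyl member. On average the two forming bonds stand at 21% of their change in bond order at the transition state of the methyl member, and on average the two forming bonds stand at 21% of their change in bond order at the transition state of the ethyl member. On average the two forming bonds stand at 21% of their change in bond order at the transition state of the allyl member.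

How evenly do the two new bonds share that change? The calculation has a synchronicity of 0.92 at the transition state of the methoxymethyl member and a synchronicity of 0.98 at the transition state of the vinyl member. Beside them stand a synchronicity of 0.91 at the transition state of the methyl member, a synchronicity of 0.91 at the transition state of the ethyl member and a synchronicity of 0.93 at the transition state of the allyl member. N2-C4 and N5-C9 are about equally far along at the transition state of the vinyl member, and at the transition state of the methyl member, N2-C4 and N5-C9 are about equally far along.

Where does the varied group leave a mark on the charges? The atom that bears the group is N2. In rising order of the charge on N2 at the transition state: the methoxymethyl member, -0.22 e; the allyl member, -0.19 e, and the ethyl member, -0.19 e, and the methyl member, -0.19 e, about the same; the vinyl member, -0.16 e.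

Then to N5, at the other end of the azide chain. The computed structures carry a charge of -0.15 e on N5 at the transition state of the methoxymethyl member and a charge of -0.14 e on N5 at the transition state of the vinyl member. The other three members have a charge of -0.16 e on N5 at the transition state of the methyl member, a charge of -0.16 e on N5 at the transition state of the ethyl member and a charge of -0.17 e on N5 at the transition state of the allyl member.

What reaches the alkyne carbon that meets N2? The atom C4 has a charge of -0.19 e on C4 at the transition state of the methoxymethyl member and a charge of -0.17 e on C4 at the transition state of the vinyl member. The other three members give a charge of -0.19 e on C4 at the transition state of the methyl member, a charge of -0.19 e on C4 at the transition state of the ethyl member and a charge of -0.19 e on C4 at the transition state of the allyl member.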